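Which bonds have to change in `O=C[C:4]#[N+:2][S-:7].C[C:6]1=[CH:1]CCCC1=O>>C[C@@:6]12C(=O)CCC[C@@H:1]1[S:7][N:2]=[C:4]2C=O`, and how high is the barrier to changing them?

Let's start with the list. Two bonds form: C4-C6 and S7-C1. Nothing breaks outright, but two bonds lose order: C4-N2 drops from a triple to a double bond, and C6-C1 drops to a single bond.

Now read the left-hand structures to see where these atoms sit. One partner is a short chain: a formyl group on C4, C4 triply bonded to N2, and N2 bonded to S7. As drawn, N2 carries a formal positive charge and S7 a formal negative one. The other partner is a ketone with a ring of six carbons. In that ring, C6 carries a methyl group and stands next to the carbonyl carbon, and C6 is double-bonded to C1, which carries one hydrogen.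

Each end of the chain needs a carbon to bond to, and the alkene offers two. In the drawn product, C4 is bonded to C6 and S7 is bonded to C1. That pairing joins the carbon bearing the formyl group to the carbon bearing the methyl group, and it joins the sulfur to the carbon bearing a hydrogen.

Now look at the right-hand structure. C6 has four carbon neighbours: the methyl carbon, the carbonyl carbon, C1 and C4. C1 keeps its hydrogen and now holds S7. N2 stays attached to S7 and keeps a double bond to C4, and the formyl group stays on C4. Walk round from C6 through C1, S7, N2 and C4 and you arrive back at C6, so a ring of five atoms closes, fused to the old ring along C6-C1. The drawn product carries no formal charge on any atom, and both carbonyl groups come through unchanged.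

What the drawing leaves open is the height of the barrier on the way to that ring.

Energies are electronic, at B3LYP-D3(BJ)/def2-SVP; the barrier is counted from the complex of the two partners; each number in a solvent rests on single points at the gas-phase geometries and is set against the gas phase; 0.5 kcal/mol or less counts as about the same. The calculation finds a barrier of 12.1 kcal/mol in the gas phase for this step. In acetonitrile the conductor-like model lowers the barrier by 0.8 kcal/mol and SMD lowers it by 0.3 kcal/mol: the second counts as about the same as in the gas phase. In toluene the conductor-like model lowers the barrier by 0.4 kcal/mol and SMD raises it by 0.4 kcal/mol: both count as about the same as in the gas phase. Acetonitrile and toluene leave the barrier about where the other does, 0.4 kcal/mol apart, both in the conductor-like model. Charges are IAO charges. The labelled atoms are C4, N2 and S7 in the chain bearing the formyl group and C6 and C1 in the ring ketone; at them C4-C6 and S7-C1 form, C4-N2 drops to a double bond and C6-C1 drops to a single bond. At the transition state the labelled atoms bear 0.17 e more charge, signs aside, than at the reactant end of the path. Take 100 steps computed alike whose labelled atoms bear over 0.10 e more charge, signs aside, at the transition state: acetonitrile in the conductor-like model lowers the barrier in 62 of them, leaves it about the same in 21 and raises it in 17; this step is among the 62 with the lower barrier; in SMD acetonitrile leaves this step's barrier about the same.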